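Let us start with what is drawn. The diene `C/[CH:1]=[CH:8]\[CH:9]=[CH2:5]` carries a methyl group on C1, while C5 is an unsubstituted methylene end. In the alkene `C/[CH:6]=[CH:4]/[N+](=O)[O-]`, C4 bears the nitro group and C6 a methyl group. The product `C[C@@H:1]1[CH:8]=[CH:9][CH2:5][C@H:6](C)[C@H:4]1[N+](=O)[O-]` is a six-membered carbocycle in which C4, with its nitro group, lies between the two methyl-bearing carbons C1 and C6.

From these drawings we can write down the bond changes. C5-C6 forms and C1-C4 forms, so the methylene end of the diene meets the methyl-bearing carbon of the alkene, and the substituted diene end meets the carbon that holds the nitro group. C5-C9 drops to a single bond, and C8-C1 drops to a single bond. C9-C8 rises to a double bond. C6-C4 drops to a single bond. At the saddle point the reacting atoms form a ring of six atoms, and the approach is endo. The saddle point and the minima on both sides are optimised at B3LYP-D3(BJ)/def2-SVP; every other level we write on the board is a single point on those structures.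

Now our questions. How high is the barrier of this step at the level of the geometries? What does each of the other levels give for the same step? And how far from the first number does each of them stand?

We write our convention on the board: unless something else is named, an energy here is an electronic energy at B3LYP-D3(BJ)/def2-SVP in the gas phase, and a barrier is counted from the separated molecules. For the climb to the saddle point the calculation yields a barrier of 15.7 kcal/mol in electronic energy above the separated molecules at B3LYP-D3(BJ)/def2-SVP in the gas phase. We keep the basis set and exchange the functional, and we find a barrier of 14.4 kcal/mol in electronic energy above the separated molecules at PBE0-D3(BJ)/def2-SVP//B3LYP-D3(BJ)/def2-SVP in the gas phase. The next one on our board comes out with a barrier of 19.9 kcal/mol in electronic energy above the separated molecules at ωB97X-D/def2-SVP//B3LYP-D3(BJ)/def2-SVP in the gas phase. The fourth entry is a barrier of 22.9 kcal/mol in electronic energy above the separated molecules at ωB97M-V/def2-TZVP//B3LYP-D3(BJ)/def2-SVP in the gas phase.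

Then the shifts against the level of the geometries, in the same order. Going from B3LYP-D3(BJ)/def2-SVP to PBE0-D3(BJ)/def2-SVP//B3LYP-D3(BJ)/def2-SVP, in electronic energy in the gas phase, lowers the barrier, counted from the separated molecules, by 1.3 kcal/mol. Going from B3LYP-D3(BJ)/def2-SVP to ωB97X-D/def2-SVP//B3LYP-D3(BJ)/def2-SVP, in electronic energy in the gas phase, raises the barrier, counted from the separated molecules, by 4.2 kcal/mol. Going from B3LYP-D3(BJ)/def2-SVP to ωB97M-V/def2-TZVP//B3LYP-D3(BJ)/def2-SVP, in electronic energy in the gas phase, raises the barrier, counted from the separated molecules, by 7.2 kcal/mol.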